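`C[N+:3](C)([O-:2])[CH2:5][C:8]#[C:4]c1ccco1>>C[N:3](C)[O:2][C:4](c1ccco1)=[C:8]=[CH2:5]`

`C[N+:3](C)([O-:2])[CH2:5][C:8]#[C:4]C1CCCC1>>C[N:3](C)[O:2][C:4](C1CCCC1)=[C:8]=[CH2:5]`

Read from left to right, both reactions drawn here are of one class: each is a [2,3] shift of propargylamine N-oxides to O-allenyl hydroxylamines.

Both reactions share one reacting core. Each reactant is an amine oxide: N3 carries two methyl groups, a formal positive charge, the negatively charged oxygen O2 and the methylene carbon C5. From C5 the chain runs to C8, and C8 is joined to C4 by a triple bond. The drawn change is the same in both reactions: the new bond C4-O2 forms, and C5-N3 breaks. C8-C5, a single bond in the reactant, rises to a double bond. C4-C8 is a triple bond on the left of the arrow and a double bond on the right. The one group that differs sits directly on C4, an atom that gains a bond. The 2-furyl member carries a ring of four carbons and one oxygen, bound through the carbon next to that oxygen. The cyclopentyl member carries a saturated ring of five carbons. In each product O2 links N3, now uncharged and still bearing its two methyl groups, to C4. The atoms C4, C8 and C5 form an allene that ends in a methylene group, and the varied group stays on C4.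

Which barrier is the lower is said only for gaps over 1.0 kcal/mol; the zero of both barriers is the reactant at its lowest located minimum; the level and the medium stay the same throughout: B3LYP-D3(BJ)/def2-SVP, in the gas phase; each structure is optimised at B3LYP-D3(BJ)/def2-SVP, and the harmonic frequencies are computed on it at the same level; zero-point-corrected means that the zero-point energy of the harmonic vibrations is added to the electronic energy.

The 2-furyl member's barrier stands at 14.3 kcal/mol and the cyclopentyl member's at 13.1 kcal/mol in electronic energy; between the two lies a gap of 1.2 kcal/mol, the cyclopentyl member being the lower.

In the zero-point-corrected energy one finds a barrier of 12.5 kcal/mol for the 2-furyl member and of 11.5 kcal/mol for the cyclopentyl member: the two lie 1.0 kcal/mol apart, too close to call.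

The barriers move by -1.8 kcal/mol for the 2-furyl member and by -1.6 kcal/mol for the cyclopentyl member between electronic energy and the zero-point-corrected energy; the cyclopentyl member's barrier less the 2-furyl member's makes a gap of -1.2 kcal/mol before the change and of -1.0 kcal/mol after, a move of 0.2 kcal/mol.

Among 46 counted pairs that 36 reactions of the class form, 1.7 kcal/mol is the median size of a barrier's move and 0.1 kcal/mol that of a gap's; eight of ten gaps move by 0.1 kcal/mol or less; 18 of the pairs have a gap that is called in electronic energy: in the zero-point-corrected energy the order is kept in 16 of these, turned round in none and too close to call in 2; the class's count takes in this pair too.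

For a further pair of this class, the gap in electronic energy carries over to the zero-point-corrected energy as it is, within 0.1 kcal/mol in eight cases of ten; the barriers themselves move at least twice as far: 1.7 kcal/mol in the median against 0.1 kcal/mol; what is counted is what the change of the kind of energy does to a pair's gap, not the error of the harmonic treatment.

This pair's own move of the gap, 0.2 kcal/mol, lies beyond the 0.1 kcal/mol that covers eight cases of ten; the pair's order, called in electronic energy, comes too close to call in the zero-point-corrected energy.

How often such an estimate holds was counted on some computed cases of the class; for further cases it may hold less often.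

Outside that comparison, on the same geometries, the more reliable ωB97M-V/def2-TZVP gives electronic barriers of 24.5 kcal/mol for the 2-furyl member and 22.5 kcal/mol for the cyclopentyl member.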